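A: On seeing the structures, the forecaster thought of an intramolecular shift of the cyano group. The reactant is `[H]/N=C(\C)C(N)C#N` and the product is `C/C(=C\N)NC#N`.

B: What do the drawn structures demand, read plainly?

A: With labels the step is `[H]/[N:7]=[C:9](\C)[CH:4](N)[C:2]#N>>C/[C:9]([NH:7][C:2]#N)=[CH:4]\N`. C4-C2 breaks and N7-C2 forms. C9-N7 drops to a single bond, and C4-C9 rises to a double bond. The reacting atoms N7, C9, C4 and C2 form a ring of four atoms at the transition state.

B: How did the forecaster get from there to a height?

A: The forecaster pictured C2 bridging, partly bonded to both C4 and N7 at once. It reasoned that such a shift is geometrically awkward and that a nitrile carbon is a poor bridging atom. It expected the substituents to ease the cost. The forecaster argued that the amino group on C4 would donate as the carbon-carbon bond lengthens. It thought the lone pair on N7 would attack the nitrile carbon readily. The forecaster concluded that this push and pull should bring the barrier down relative to an unassisted shift.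

B: And the geometry?

A: The forecaster reasoned that both termini would be electronically engaged, so the two partial bonds should be of comparable length. It expected the breaking bond to be somewhat the longer of the two. The forecaster judged the transition state to be central.

B: Now the calculation, geometry before anything else. What are the two distances in the four-atom ring?

A: The saddle point shows 1.51 Å for N7-C2 and 1.85 Å for C4-C2 at the transition state.

B: Before bond orders, what do the terms mean here?

A: A note on definitions: charges are IAO charges and bond orders are Wiberg bond orders in the IAO basis, at B3LYP-D3(BJ)/def2-SVP on the data set's geometries. The calculation gives N7-C2 with a bond order of 0.85 at the transition state and C4-C2 with a bond order of 0.54. The two bonds of the backbone appear as C4-C9 with a bond order of 1.16 and C9-N7 with a bond order of 1.48.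

B: How far has each of the two forming and breaking bonds changed?

A: On each bond's share: N7-C2 stands at 70% of its change in bond order, and C4-C2 stands at 48% of its change in bond order. As a mean, on average the two forming and breaking bonds stand at 59% of their change in bond order. The calculation also gives a synchronicity of 0.81 at the transition state.

B: Does the migrating carbon carry charge?

A: The calculation gives a charge of 0.11 e on C2 at the transition state, beside a charge of -0.12 e on C4 and a charge of -0.24 e on N7.

B: Then the energies. By what convention?

A: For what comes next, energies are given in electronic energy at B3LYP-D3/TZVP in the gas phase, unless something else is named, and a barrier is counted from the reactant as the data set optimised it on its own. The saddle point and the energies, at B3LYP-D3/TZVP, come from the RGD1 data set, which assigned the saddle point to this reaction with a trained classifier and reports no path followed from it at a DFT level; ours, on the data set's geometries, are the bond orders and charges, at B3LYP-D3(BJ)/def2-SVP.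

B: How high is the climb?

A: The calculation gives a 62.1 kcal/mol barrier in electronic energy at B3LYP-D3/TZVP in the gas phase (above the reactant as the data set optimised it on its own).

B: And the balance between the two sides?

A: The calculation gives a reaction energy of 6.2 kcal/mol in electronic energy at B3LYP-D3/TZVP in the gas phase (between the molecules of the two sides, each as the data set optimised it on its own). For the way back it gives a 56.0 kcal/mol reverse barrier in electronic energy at B3LYP-D3/TZVP in the gas phase (above the product as the data set optimised it on its own).

B: Item by item, then. The barrier?

A: On the barrier: the blind forecast of 38.0 kcal/mol for the barrier in electronic energy at B3LYP-D3/TZVP in the gas phase (above the reactant as the data set optimised it on its own) came out 24.1 kcal/mol too low.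

B: The new bond to nitrogen?

A: On its length: the blind forecast of 1.95 Å for N7-C2 at the transition state came out 0.44 Å too long.

B: The bond from C4 to the cyano carbon?

A: On that length: the forecast of 2.15 Å for C4-C2 came out 0.30 Å too long.

B: And the character of the saddle point?

A: On its position: the blind forecast that the transition state would be central holds: this is a central transition state.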